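In `CNC(=O)[C@@H]1C[C@@H:2]2[CH:9]=[N:3][C@H:6]1[N:1]=[N:5]2>>CNC(=O)[C@@H]1C[CH:2]=[CH:9][N:3]=[CH:6]1.[N:5]#[N:1]`, the bonds that have to break are C2-N5 and N1-C6, and no bond forms between atoms that are apart in the reactant. The step drawn here, read from left to right, is a retro-Diels-Alder loss of dinitrogen from the bridged adduct of an azine and an alkene or allene. The reactant is a single bicyclic molecule with C2 and C6 as its bridgeheads, each bearing one hydrogen and each a stereocentre. Three bridges of two atoms each run between these bridgeheads. One is N1 and N5, joined by a double bond, with N1 on C6 and N5 on C2. The second is C9 and N3, also joined by a double bond, with C9 on C2 and N3 on C6. The third is a carbon pair: a methylene on C2, and on C6 the carbon that bears the methylamide group. Any two bridges close a six-membered ring with the bridgeheads. The product side holds two molecules. One is dinitrogen, made of N1 and N5, and N5-N1 is a triple bond there. The other is a six-membered ring with N3 as its one nitrogen, still bearing the methylamide group. In this ring, C2-C9 rises to a double bond, C6-N3 rises to a double bond, and N3-C9 drops to a single bond. Neither C2 nor C6 is a stereocentre in the product. The class is one in which one molecule becomes two; geometries, harmonic frequencies and energies are all computed at B3LYP-D3(BJ)/def2-SVP in the gas phase; each reaction energy is the difference between the separate, relaxed molecules of the two sides: what the product side has, less what the reactant side has. This step has an electronic reaction energy of -29.7 kcal/mol; with zero-point energy it stands at -34.3 kcal/mol: a correction of -4.6 kcal/mol. Every vibration keeps some energy even at absolute zero, its zero-point energy; where one molecule splits, some of its vibrations turn into translation and rotation of the two parts, which takes from the product side's zero-point energy. Whatever the class, over 8,144 computed steps in which one molecule becomes two, the largest with 24 non-hydrogen atoms, the median correction is -3.8 kcal/mol, four in five from -5.0 kcal/mol to -2.4 kcal/mol; without a class to go by, the estimate is the electronic reaction energy less 3.8 kcal/mol, give or take 1.4 kcal/mol. Set apart as this class, 538 counted steps show a median correction of -4.1 kcal/mol, with -4.4 kcal/mol to -3.8 kcal/mol for four in five; this step's own correction lies under that range. On a further step of the class the estimate of the reaction energy with zero-point energy is its electronic reaction energy less 4.1 kcal/mol, give or take 0.3 kcal/mol (how far that range reaches from its median); what the margin covers is the correction's spread, not the error of a reaction energy. For this step the count of molecules alone leads to -33.5 kcal/mol, the calculation to -34.3 kcal/mol: a gap of 0.8 kcal/mol, inside the count's margin of 1.4 kcal/mol. With the class known, -29.7 kcal/mol less 4.1 kcal/mol comes to -33.8 kcal/mol, which leaves 0.5 kcal/mol to the computed -34.3 kcal/mol, outside the class's margin of 0.3 kcal/mol; here the class's rule comes nearer.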